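Which bonds have to be made and broken, and between which labelled atoms? Read them off this reaction: `CC/[CH:5]=[CH:9]/[CH:6]=[CH:4]\[CH:8]=[CH2:3]>>CC[C@@H:5]1[CH2:3][CH:8]=[CH:4][CH:6]=[CH:9]1`. The step drawn here, read from left to right, is a 6 pi electrocyclic ring closure.

Start on the left. You have an open chain whose labelled carbons run in the order C3, C8, C4, C6, C9, C5. Three double bonds, C3-C8, C4-C6 and C9-C5, alternate with two single bonds, C8-C4 and C6-C9. What sits at the two ends? C3 is a methylene end with two hydrogens, and C5 bears one hydrogen and an ethyl group. The four atoms between them, C8, C4, C6 and C9, bear one hydrogen each. Across the middle double bond, C4-C6, you find C8 and C9 on the same side. Across C9-C5, the ethyl group and C6 stand on opposite sides.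

Where does the new bond go? C3-C5 forms, between the two ends of the chain, and it is the one bond made in this step. Nothing is lost outright: every other change is a change of order. Each of C3-C8, C4-C6 and C9-C5 drops to a single bond. Each of C8-C4 and C6-C9 rises to a double bond.

What do you have on the right? A six-membered carbon ring closed by C3-C5, with its two double bonds at C8-C4 and C6-C9. C3 is now a ring methylene with its two hydrogens. C5 is now a stereocentre, bearing the ethyl group and one hydrogen.

Both barriers count from the reactant at its lowest located minimum, at B3LYP-D3(BJ)/def2-SVP, with geometries and harmonic frequencies of that level, as an ideal gas at 298.15 K and 1 atm; in this class one molecule passes through the saddle point. Added here are the changes in zero-point energy and thermal enthalpy and the entropy term, which is minus the temperature times the change in entropy. A correction of +0.3 kcal/mol leads from 28.8 kcal/mol in electronic energy to 29.1 kcal/mol in free energy. By itself the entropy term is +1.3 kcal/mol: on one molecule's way to the saddle point, translation and nearly all rotation stay as they were. Over 173 counted reactions of the class: a median of +0.8 kcal/mol, 0.0 kcal/mol to +1.3 kcal/mol for four in five; here it lies inside that range. Among these reactions a correction of +0.8 kcal/mol brought the electronic barrier to the one in free energy, within a margin of 0.8 kcal/mol, in at least four cases in five. Here: 29.6 kcal/mol by the sum, 29.1 kcal/mol by the calculation: 0.5 kcal/mol apart, inside the margin.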